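The forecaster could see two drawn structures, the list of bonds that change, and the method to be used; it could see no energy, no geometry and no bond order. The reactant is `C=C=CC(N)(N)O`, written with labels as `C=[C:3]=[CH:2][C:6](N)(N)[OH:5]`, and the product is `C=[C:3]([OH:5])[CH:2]=[C:6](N)N`. Read off the drawings, the hydroxyl oxygen O5 starts on C6, a carbon that also carries two amino groups, and ends on C3, the middle carbon of the allene unit. C3-O5 forms and C6-O5 breaks. C3-C2 drops to a single bond, and C6-C2 rises to a double bond. The four atoms C6, C2, C3 and O5 close the ring through which the oxygen has to travel.

From these structures the forecaster reasoned that the two amino groups on C6 would support the positive character left there as the oxygen departs. It thought that the shift would therefore be polarized, with the oxygen carrying electron density across. The forecaster argued that C3 should accept the incoming oxygen readily once the allene bends. It expected these effects to bring the barrier below that of an allylic alcohol lacking such groups. The forecaster judged that the four-membered arrangement and the absence of any surrounding medium would still keep the barrier from being small. For the geometry, the forecaster pictured both carbon-oxygen distances stretched to a like degree, and it expected the oxygen to stay a little closer to C6 than to C3. The position of the saddle point along the path was guessed to be central.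

The geometry comes first. In the optimised reactant the bond to be given up appears as C6-O5 at 1.43 Å at the reactant end of the path. At the saddle point the same bond is found as C6-O5 at 1.95 Å at the transition state. On this distance, the forecast of 1.95 Å for C6-O5 was exactly right, which counts as a hit. The new contact on the other side of the ring appears as C3-O5 at 1.90 Å, and it ends as C3-O5 at 1.38 Å at the product end of the path. The blind forecast of 2.05 Å for C3-O5 at the transition state was 0.15 Å too long, which counts as a hit.

How far along the path does this structure lie? Here by bond order is meant the Wiberg bond order in the IAO basis, by charge the IAO charge, at B3LYP-D3(BJ)/def2-SVP. In these terms the two forming and breaking bonds have made 49% of their change in bond order on average at the transition state. Regarding the location of the saddle point, the blind forecast that the transition state would be central holds: the saddle point is central.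

What remains is the height of the climb. For what follows, energies are given in electronic energy at ωB97M-V/def2-TZVP//B3LYP-D3(BJ)/def2-SVP in the gas phase, unless something else is named, and a barrier is counted from the minimum at the reactant end of the path. The overall change comes out as a -23.0 kcal/mol reaction energy in electronic energy between the minima at the two ends of the path at ωB97M-V/def2-TZVP//B3LYP-D3(BJ)/def2-SVP in the gas phase. Across the three methods applied, keeping the structures of the saddle point and of the minima on both sides as B3LYP-D3(BJ)/def2-SVP gave them, the barrier in electronic energy above the minimum at the reactant end of the path in the gas phase is 41.8 kcal/mol at B3LYP-D3(BJ)/def2-SVP, 50.4 kcal/mol at M06-2X/def2-TZVP and 46.4 kcal/mol at ωB97M-V/def2-TZVP. As to that height, the blind forecast of 29.0 kcal/mol for the barrier in electronic energy above the minimum at the reactant end of the path at ωB97M-V/def2-TZVP//B3LYP-D3(BJ)/def2-SVP in the gas phase was 17.4 kcal/mol too low.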